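How high is the climb for this one step, and where does it finish?

Here is the drawing, labels included: `CNC(=O)c1cn([C@@H]2[C@@H](O)[C@H](SC)O[C@H](CO)[C@H:3]2O)nn1.O=C1c2ccccc2C(=O)[N:7]1[O:9]>>CNC(=O)c1cn([C@@H]2[C@@H](O)[C@H](SC)O[C@H](CO)[C:3]2O)nn1.O=C1c2ccccc2C(=O)[N:7]1[OH:9]`

Read left to right, the step is a hydrogen atom transfer to the phthalimide N-oxyl radical.

Start with the substrate. It has a six-membered ring with one ring oxygen. One ring carbon next to that oxygen carries a methylthio group, and the other carries a hydroxymethyl group. A further ring carbon carries a triazole ring, which in turn bears a methyl amide group. Between the triazole carbon and the methylthio carbon sits a carbon with a hydroxyl group.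

The reacting carbon is C3. It carries a hydroxyl group and H3, and its ring neighbours are the triazole carbon and the hydroxymethyl carbon.

Now the phthalimide oxyl. It has a five-membered ring with two carbonyl groups, fused to a benzene ring. N7 sits between the two carbonyl carbons and carries O9.

Bond changes as drawn: C3-H3 breaks and H3-O9 forms. In the product, C3 keeps its hydroxyl group and lacks H3, and O9 carries the former H3.

So what do I need to check? How long are C3-H3 and H3-O9 at the saddle? The calculation has lengths of 1.25 Å for H3-O9 and 1.33 Å for C3-H3 in the transition state. Beside that picture stand C3-H3 at 1.10 Å at the reactant end and H3-O9 at 0.98 Å at the product end.

Then N7-O9, drawn single on both sides of the arrow. What lengths does it take across the three pictures? The optimised structures have an N7-O9 distance of 1.25 Å at the path's start, N7-O9 at 1.33 Å in the transition structure and N7-O9 at 1.37 Å at the end of the path.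

Now the energies. For these, values are gas-phase electronic energy, counted from the partners' complex. Energies and geometries are those of OrbMol v2, which is a neural network potential. The potential was trained to match ωB97M-V with def2-TZVPD. Electronic energies were corrected by a small network taught on like steps at the potential's target DFT level.

This step carries a barrier of 23.5 kcal/mol. The barrier is counted from one conformer and arrangement of the partners, and a lower one is not ruled out.

And where does it finish? The step closes with a reaction energy of 12.3 kcal/mol between the minima at either end, with the products still together as one complex. The electronic energies include no zero-point energy, and a hydrogen moves in this step. Not drawn is a hydrogen bond at all three points, from a hydroxyl hydrogen that stays on its atom to a carbonyl oxygen (two bonds from N7).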